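`[CH:4]#[N+:7][O-:6].O=C1C=CC(=O)N1C[CH:3]=[CH2:1]`

What does a vinyl group on C4 do to the barrier of this cycloaddition, compared with a plain hydrogen?

Good question, and the drawings take us some way towards an answer. The two nitrile oxides are `C#[N+][O-]` and `C=CC#[N+][O-]`, and their common partner is the allyl maleimide `C=CCN1C(=O)C=CC1=O`. The labelled reaction of the hydrogen member is `[CH:4]#[N+:7][O-:6].O=C1C=CC(=O)N1C[CH:3]=[CH2:1]>>O=C1C=CC(=O)N1C[C@@H:3]1[O:6][N:7]=[CH:4][CH2:1]1`. C4 is the carbon of the nitrile oxide, joined to N7, and N7 is joined to O6. C1 is the terminal carbon of the alkene. C3 is its inner carbon, and it carries the methylene that leads to the ring nitrogen. Two bonds form, C4-C1 and O6-C3, while C1-C3 drops to a single bond and C4-N7 drops from a triple to a double bond. The new ring of the product holds five atoms. The one change sits on C4 itself: a hydrogen in one member, a vinyl group in the other. C4 is an atom that gains a bond.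

From the structures alone, the forecaster reasoned that a vinyl group would conjugate with the dipole and dull its reactivity. It reasoned that this conjugation would be lost as C4 bends on the way to the transition state. The hydrogen dipole should be the smallest and least stabilised one, and it should have the lower barrier. The forecaster expected a definite gap between the two members, with the vinyl member above.

What follows is electronic energy at ωB97M-V/def2-TZVP on geometries from B3LYP-D3(BJ)/def2-SVP in the gas phase wherever nothing else is named, with each barrier counted from the separated molecules. On the order of the two barriers, the blind forecast that the hydrogen member would have the lower barrier does not hold: the barrier in electronic energy above the separated molecules at ωB97M-V/def2-TZVP//B3LYP-D3(BJ)/def2-SVP in the gas phase for the hydrogen member, 12.4 kcal/mol, is higher than that for the vinyl member, 10.5 kcal/mol. The blind forecast of 2.5 kcal/mol for the gap by which the hydrogen member would lie below the other, both barriers taken in electronic energy above the separated molecules at ωB97M-V/def2-TZVP//B3LYP-D3(BJ)/def2-SVP in the gas phase, came out 4.4 kcal/mol too large. Between the two members, the barrier in electronic energy above the separated molecules at ωB97M-V/def2-TZVP//B3LYP-D3(BJ)/def2-SVP in the gas phase of the vinyl member lies 1.9 kcal/mol below that of the hydrogen member.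

Now look inside each transition state, where the reacting atoms form a ring of five atoms. Charges are IAO charges and bond orders are Wiberg bond orders in the IAO basis, at B3LYP-D3(BJ)/def2-SVP. The atom to ask about next is the one that carries the change. The charge on C4 at the transition state of the hydrogen member, -0.12 e, is more negative than that at the transition state of the vinyl member, 0.05 e. Around that atom, the two members are about the same in the mean share of their change in bond order that the two forming bonds have made, the charge on O6, the charge on C1, the charge on C3 and the synchronicity, all at the transition state. As for the position on the path, the transition state is early in both members.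

Next comes the other end of the step, the two products. The reaction energy in electronic energy between the separate, relaxed molecules of the two sides at ωB97M-V/def2-TZVP//B3LYP-D3(BJ)/def2-SVP in the gas phase for the vinyl member, -54.2 kcal/mol, is lower than that for the hydrogen member, -51.8 kcal/mol. One more look at the barrier remains: the barrier in electronic energy above the separated molecules at B3LYP-D3(BJ)/def2-SVP in the gas phase for the vinyl member, 5.1 kcal/mol, is lower than that for the hydrogen member, 7.1 kcal/mol.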